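The forecaster thought first of charge on seeing `CC[N:1](CCC[CH2:9][Br:4])Cc1c(c(-c2ccc3c(c2)c(n[nH]3)-c2[nH]c3c(c(cc(F)c3)F)n2)cnc1)C>>c1(-c2cc3c([nH]nc3-c3nc4c(cc(cc4F)F)[nH]3)cc2)cncc(c1C)C[N+:1]1(CC)[CH2:9]CCC1.[Br-:4]`. The reactant is neutral; the products are a cation bearing a five-membered ring and a bromide anion. The drawing shows a cyclisation in which an amine drives out bromide from its own chain. The forecaster reasoned that nothing in the gas phase would ease the growing separation of charge, and that this would raise the barrier. It reasoned that the transition state should lie late and should have substantial ionic character. The forecaster judged the amine nitrogen a reasonably good nucleophile and bromide a good leaving group. It thought C9 easy to reach. The tether was thought to force an attack angle short of linear, at a cost that five-membered closure should tolerate. The forecaster assumed that only a few rotors of the chain would freeze, and that the free energy barrier would sit slightly above the electronic one. The forecaster expected the remote indazole and benzimidazole groups to stay out of reach of the departing bromide. It expected the large polarizable aromatic framework to give some stabilization of the charge. A late transition state should have a strongly stretched C9-Br4 bond. It expected N1-C9 to be fairly short there, and it expected the tertiary nitrogen and the bent ring to keep that distance a little long.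

The origin of energies and structures is the neural network potential OrbMol v2. Gas-phase free energy (298 K and 1 atm, low modes after Grimme) is meant, measured from the minimum on the reactant side. The calculation arrives at a barrier of 31.9 kcal/mol. The blind guess of 25.0 kcal/mol for the barrier lies 6.9 kcal/mol under the calculated value. The same calculation puts the step at a reaction energy of 10.2 kcal/mol between the two end minima, with the products together as an ion pair. The path was traced from a single starting conformer.

What do the two changing bonds look like at the transition state? GFN2-xTB gave the bond orders, of Wiberg's kind. The saddle point has an N1-C9 bond order of 0.35 at the saddle beside a C9-Br4 bond order of 0.52. For the bond that forms, the optimised structures have N1-C9 at 1.53 Å at the path's end and an N1-C9 distance of 2.02 Å at the saddle point. The guess of 2.10 Å for N1-C9 is 0.08 Å longer than the calculated value. For the bond that breaks, the calculation records a C9-Br4 distance of 1.95 Å at the reactant end and a C9-Br4 distance of 2.54 Å at the transition state. The guess of 2.60 Å for C9-Br4 is 0.06 Å longer than the calculated value. The potential aims to copy ωB97M-V with def2-TZVPD. The reaction energy is uphill only because nothing solvates the ions in the gas phase: in a polar solvent such a ring closure runs downhill, to the ammonium salt.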